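You asked me this: when `C/N=[N+](\C)[N-]c1cc(F)cc(F)c1` meets `C#CC`, which way round does the ring close, and how high is the barrier each way?

Let us begin with what the drawing itself tells us, before any energy comes in. The first molecule, labelled `C/[N:4]=[N+:8](\C)[N-:1]c1cc(F)cc(F)c1`, is a chain of three nitrogens. N1, at one end, carries the formal negative charge and the difluorophenyl ring. N8, in the middle, carries the formal positive charge and a methyl group. N4, at the other end, carries a methyl group of its own. The second molecule, labelled `C[C:5]#[CH:7]`, is propyne. C5 carries a methyl group and C7 carries a hydrogen.

Each end of the nitrogen chain has to bond to one alkyne carbon, and that gives a fork with two branches. Path 1 forms N4-C7 and N1-C5: `C/[N:4]=[N+:8](\C)[N-:1]c1cc(F)cc(F)c1.C[C:5]#[CH:7]>>C[N:4]1[N:8](C)[N:1](c2cc(F)cc(F)c2)[C:5](C)=[CH:7]1`. Path 2 forms N4-C5 and N1-C7: `C/[N:4]=[N+:8](\C)[N-:1]c1cc(F)cc(F)c1.C[C:5]#[CH:7]>>C[N:4]1[N:8](C)[N:1](c2cc(F)cc(F)c2)[CH:7]=[C:5]1C`. On either branch N4-N8 drops to a single bond, C5-C7 drops from a triple to a double bond, and the reacting atoms form a ring of five atoms at the transition state. In path 1 the methyl-bearing C5 ends up bonded to the aryl-bearing N1. In path 2 that same carbon ends up bonded to the methyl-bearing N4.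

Now let me tell you what a forecaster expected from these structures alone. The forecaster reasoned that the filled orbital of the nitrogen chain would interact with the empty orbital of the alkyne. The forecaster assumed that the filled orbital would have its largest coefficient at N1. It reasoned that C7 should carry the larger coefficient on the alkyne side. The forecaster argued that the methyl group on C5 would help that carbon bear any positive character. The forecaster thought that the aryl group on N1 would also sit more comfortably beside C7 than beside the methyl-bearing C5. The forecaster expected that path 2 would have the lower barrier by a moderate margin.

What follows is electronic energy at ωB97M-V/def2-TZVP on geometries from B3LYP-D3(BJ)/def2-SVP in the gas phase wherever nothing else is named, with each barrier counted from the separated molecules. As to the order of the two barriers, the blind forecast that path 2 would have the lower barrier holds: the barrier in electronic energy above the separated molecules at ωB97M-V/def2-TZVP//B3LYP-D3(BJ)/def2-SVP in the gas phase on path 2, 15.3 kcal/mol, is lower than that on path 1, 16.8 kcal/mol. The blind forecast of 2.5 kcal/mol for the gap by which path 2 would lie below the other, both barriers taken in electronic energy above the separated molecules at ωB97M-V/def2-TZVP//B3LYP-D3(BJ)/def2-SVP in the gas phase, came out 1.0 kcal/mol too large, which counts as a hit. In the calculation, the barrier in electronic energy above the separated molecules at ωB97M-V/def2-TZVP//B3LYP-D3(BJ)/def2-SVP in the gas phase of path 1 lies 1.5 kcal/mol above that of path 2, and path 2 is favoured over path 1, of the paths computed. For comparison, the barrier in electronic energy above the separated molecules at B3LYP-D3(BJ)/def2-SVP in the gas phase on path 2, 9.9 kcal/mol, is lower than that on path 1, 12.0 kcal/mol. Turning to the two products, the reaction energy in electronic energy between the separate, relaxed molecules of the two sides at ωB97M-V/def2-TZVP//B3LYP-D3(BJ)/def2-SVP in the gas phase on path 1, -63.9 kcal/mol, is higher than that on path 2, -66.0 kcal/mol.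

Now let us walk to each transition state and look at the two forming bonds there. The bond orders are of Wiberg's kind, in the IAO basis and the charges are IAO charges, at B3LYP-D3(BJ)/def2-SVP. Take path 1 to start with. N1-C5 at the transition state of path 1, 2.24 Å, is longer than N4-C7, 2.00 Å. Now take path 2. N1-C7 at the transition state of path 2, 2.12 Å, is shorter than N4-C5, 2.21 Å. As for where these saddle points stand along the way, the transition state is early in both paths.

Next, look at the two nitrogen ends of the chain, the atoms that the alkyne carbons are reaching for. At the methyl-bearing end, the charge on N4 at the transition state of path 2, -0.20 e, and that at the transition state of path 1, -0.18 e, are about the same. At the aryl-bearing end, the charge on N1 at the transition state of path 2, -0.18 e, is more positive than that at the transition state of path 1, -0.24 e.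

Does the charge on N1 go along with the barrier in this pair?

In this pair the lower barrier in electronic energy above the separated molecules at ωB97M-V/def2-TZVP//B3LYP-D3(BJ)/def2-SVP in the gas phase goes with the less negative charge on N1 at the transition state.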